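Which bonds have to change when this alcohol hands two hydrogens to this imine?

Take the reaction as drawn, `COC[CH2:4][OH:5].CC/[CH:1]=[N:7]/C>>COC[CH:4]=[O:5].CC[CH2:1][NH:7]C`: H4-C1 and H5-N7 form, H4-C4 and O5-H5 break. The step drawn here, read from left to right, is an uncatalysed transfer of two hydrogens from an alcohol to an imine.

Read it one partner at a time. On the left, `COC[CH2:4][OH:5]` holds H5 on O5 and H4 on C4, and O5 is joined to C4. C4 carries two hydrogens, H4 being one of them, and the carbon next to C4 carries a methoxy group. The other partner, `CC/[CH:1]=[N:7]/C`, has C1 and N7 joined by a double bond, with an ethyl group on C1 and a methyl group on N7. C1 has one hydrogen here, and N7 has none.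

On the right, the former H4 stands on C1 and the former H5 stands on N7. In `COC[CH:4]=[O:5]`, C4-O5 rises to a double bond, and in `CC[CH2:1][NH:7]C`, C1-N7 drops to a single bond. O5 stays bonded to C4 and N7 stays bonded to C1, so the heavy skeleton of each partner stays whole. H4 and H5 come from two different atoms of the alcohol and go to two different atoms of the imine.

What stays open gets its question at the place on the path where it comes up. For the path, one convention: unless something else is named, an energy here is an electronic energy at B3LYP-D3(BJ)/def2-SVP in the gas phase and a barrier is counted from the complex of the two partners. By bond order is meant the Wiberg bond order in the IAO basis. The path has a single stage.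

Take the four bonds to H4 and H5: the point at 26% of the stretch of the path in which the bonds change has an electronic energy at B3LYP-D3(BJ)/def2-SVP in the gas phase of 17.7 kcal/mol above the complex of the two partners, with 1.75 Å for H4-C1 (bond order 0.09), 1.49 Å for H5-N7 (0.21), 1.12 Å for H4-C4 (0.84), 1.01 Å for O5-H5 (0.66).

Where does the transition state lie? 48% of the stretch of the path in which the bonds change lies before the transition state.

How high does it stand? The climb to it comes out as a 28.8 kcal/mol barrier above the complex of the two partners, in electronic energy at B3LYP-D3(BJ)/def2-SVP in the gas phase. Beside this stands a 35.4 kcal/mol barrier above the complex of the two partners, in electronic energy at ωB97M-V/def2-TZVP//B3LYP-D3(BJ)/def2-SVP in the gas phase.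

How far have the bonds come there? Judged by how far the bond changes have come at the transition state, 50% on average (under 40% early, over 60% late), the transition state is central; the per cent of the stretch says where it lies on the way, which is another measure.

Turn again to H4-C1, H5-N7, H4-C4 and O5-H5: the point at 99% of the stretch of the path in which the bonds change has an electronic energy at B3LYP-D3(BJ)/def2-SVP in the gas phase of 8.4 kcal/mol above the complex of the two partners, with 1.12 Å for H4-C1 (bond order 0.86), 1.02 Å for H5-N7 (0.86), 1.91 Å for H4-C4 (0.06), 1.86 Å for O5-H5 (0.04).

From the point at 99% of that stretch the energy has 6.9 kcal/mol yet to fall to the minimum at the product end of the path. Next comes a reaction energy that comes to 1.5 kcal/mol between the minima at the two ends of the path, in electronic energy at B3LYP-D3(BJ)/def2-SVP in the gas phase.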